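How do the bonds change in `C[N:2]([C:9]#N)[C:4](=O)[N:6](C)C>>C[N:2]=[C:4]=O.C[N:6](C)[C:9]#N`, and what does its barrier come to?

In this step, as in every member of its class, a carbon-nitrogen bond forms, two carbon-nitrogen bonds break and a carbon-nitrogen single bond becomes a double bond; the members are steps that start from one molecule, all from a public data set and recomputed here. The class takes in which changing bonds share an atom and leaves out all else in a structure; in size the members go up to 10 non-hydrogen atoms.

Here N6-C9 is the bond to be made, N2-C9 and N6-C4 are the two to be broken, and N2-C4 rises to a double bond. The reactant is a single open-chain molecule, a urea with a cyano group on one of its nitrogens. C4 is the carbonyl carbon of that urea, double-bonded to its oxygen and single-bonded to both N2 and N6. N2 carries a methyl group and the cyano group, whose carbon is C9, with a triple bond to a nitrogen that has no label. N6 carries two methyl groups, and from it to C9 the chain runs through C4 and N2. No atom in the drawing bears a formal charge. At the saddle point N2, C4, N6 and C9 make up a ring of four atoms, held by the two bonds that break, the bond that forms and N2-C4. The one molecule of reactant gives two molecules of product. In methyl isocyanate the new feature is the double bond N2-C4: N2 now bears its methyl group and that double bond, and C4 has two double bonds. In dimethylcyanamide the new bond is N6-C9: N6 now bears the cyano group beside its two methyl groups.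

In this class one molecule passes through the saddle point; level, geometries and harmonic frequencies: B3LYP-D3(BJ)/def2-SVP; an ideal gas, 298.15 K, 1 atm; barriers count from the minimum at the reactant end of the path. To reach a free energy of activation the electronic barrier is corrected for zero-point energy, for thermal enthalpy and, through minus the temperature times its change, for entropy. This step has an electronic barrier of 51.1 kcal/mol; in free energy it stands at 50.1 kcal/mol: a correction of -1.0 kcal/mol. 156 steps counted for the class: a median correction of -1.9 kcal/mol, four in five between -3.6 kcal/mol and -0.6 kcal/mol; this step's correction lies inside that range. On a further step of the class take 1.9 kcal/mol off the electronic barrier and keep a margin of 1.7 kcal/mol: that held in at least four of five counted steps. Checked on this step itself: 49.2 kcal/mol from the rule, 50.1 kcal/mol from the calculation, a distance of 0.9 kcal/mol, inside the margin.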